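Which bonds change in the step drawn below, what is its computed barrier in two kinds of calculation, and what does that say for a next step of its class? In the reactant `CC(C)C[C:4]1([N+:8](=[O:6])[O-:1])CCC[CH2:2]1`, C4 is a ring carbon of a five-membered ring and bears both the nitro group, through N8, and an isobutyl chain. Next to it in the ring stands the methylene carbon C2, which holds H2. The nitro group is drawn with N8 formally positive, a double bond to O6 and a single bond to O1, which carries the formal negative charge. The reaction as drawn is `CC(C)C[C:4]1([N+:8](=[O:6])[O-:1])CCC[CH2:2]1>>CC(C)C[C:4]1=[CH:2]CCC1.[N:8](=[O:6])[OH:1]`. As drawn, from left to right, this step is a five-centre loss of nitrous acid from a nitroalkane. H2-C2 breaks, H2-O1 forms and C4-N8 breaks. C2-C4 rises to a double bond. The cyclopentene `CC(C)C[C:4]1=[CH:2]CCC1` has this new double bond in its ring, with C4 bearing the isobutyl chain and C2 one hydrogen, and in `[O:6]=[N:8][OH:1]` O1 now bears the former H2. Geometries from B3LYP-D3(BJ)/def2-SVP; on them electronic energies in the gas phase, barriers from the reactant at its lowest located minimum. +0.9 kcal/mol: by so much this step's barrier moves from B3LYP/def2-SVP, 39.2 kcal/mol, to B3LYP-D3(BJ)/def2-SVP, 40.1 kcal/mol. The moves of 94 steps computed alike in its class have the median +0.4 kcal/mol; eight of ten of those steps lie between -0.3 kcal/mol and +1.1 kcal/mol: this step lies inside that span. A small median move, +0.4 kcal/mol: the allowance is what to mind; for a next step of this class computed alike, add the class's median to its barrier at B3LYP/def2-SVP and allow 0.7 kcal/mol either way for the barrier at B3LYP-D3(BJ)/def2-SVP: eight of ten or more of the steps counted came within the allowance. This step's own barriers, 39.2 kcal/mol at B3LYP/def2-SVP and 40.1 kcal/mol at B3LYP-D3(BJ)/def2-SVP, differ by 0.9 kcal/mol; the sum with the median is 39.6 kcal/mol, 0.5 kcal/mol the distance left: within the allowance. This step is itself among the 94 steps counted.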